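Notes on this step, for later. The forecaster could see the structures, the bonds that change and what was asked, and it saw no number of the calculation. The step as drawn: `C(CCc1ncccc1)Nc1nc(c([c:3](n1)[Cl:1])C)NCc1sc(C)nc1C.C1CC[NH:4]C1>>n1c(NCCCc2ncccc2)nc(NCc2sc(C)nc2C)c([c:3]1[NH+:4]1CCCC1)C.[Cl-:1]`. The change drawn is an attack by a neutral amine at a chlorine-bearing heteroaryl carbon.

Reading the drawing: the substrate has a central six-membered ring with two ring nitrogens. C3 bears the chlorine. One neighbour of C3 is a ring nitrogen, and the other is a ring carbon with a methyl group. Two secondary amino groups stand on that ring as well: one carries a methylene link to a dimethylthiazole, the other a three-carbon chain ending in a pyridine ring. The pyrrolidine is a saturated five-membered ring, and N4 is its nitrogen, with one hydrogen. C3-N4 forms and C3-Cl1 breaks. In the product N4 keeps its hydrogen and bears a positive charge, and chloride stands apart as an anion.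

The forecaster reasoned that with no base present the product side would be an ammonium centre plus a chloride ion. It reasoned that separating charge like this would be costly. The forecaster judged the ring poorly activated. It reasoned that the two amino substituents would push electron density into the ring. The methyl group beside C3 was thought to add further donation. The forecaster concluded that these effects would raise the barrier. It expected chloride to depart substantially at the transition state because the ring could not hold the extra charge well. C3-Cl1 should then be strongly stretched. It expected C3-N4 to be fairly well formed and longer than a finished bond.

Now the calculation. Both energies and geometries were taken from OrbMol v2 (a neural network potential). Barriers count from the separated molecules, as gas-phase electronic energy, if nothing else is said. The step comes with an 18.8 kcal/mol barrier. The blind forecast of 38.0 kcal/mol for the barrier turned out 19.2 kcal/mol too high. The path was traced from a single starting conformer.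

On to the geometry. Wiberg bond orders and charges are from GFN2-xTB. Take the new bond: the calculation shows C3-N4 of length 1.49 Å at the product end. Beside that stands C3-N4 with a bond order of 0.57 at the saddle, with C3-N4 at 1.73 Å at the transition state. The guess of 1.65 Å for C3-N4 turned out 0.08 Å too short.

Now the bond to chlorine: the computed structures have C3-Cl1 of length 1.75 Å at the reactant end of the path. Next to it comes C3-Cl1 with a bond order of 0.74 in the transition state, with C3-Cl1 measuring 1.92 Å at the transition state. The guess of 2.40 Å for C3-Cl1 was 0.48 Å too long. The potential approximates ωB97M-V/def2-TZVPD. To match DFT on like steps, the energy of the saddle point was lowered by three tenths of a kcal/mol.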